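Two bonds have to be made in `C[Si](C)(C)/[CH:6]=[CH:3]/[CH:9]=[CH2:7].FC[CH:1]=[O:2]>>C[Si](C)(C)[C@@H:6]1[CH:3]=[CH:9][CH2:7][C@@H:1](CF)[O:2]1`, C7-C1 and C6-O2, and the rest of the change lies in bonds already present. Read from the drawing, C1-O2 drops to a single bond. C3-C6 drops to a single bond, C7-C9 drops to a single bond, and C9-C3 rises to a double bond. C6 carries the trimethylsilyl group and C1 carries the fluoromethyl group, and both groups stay where they are. The ring of the product has six atoms: O2, C6, C3, C9, C7 and C1. Within that ring, C9 and C3 share its one double bond. As drawn, from left to right, this step is a hetero-Diels-Alder reaction of a diene with a heterodienophile. The transition state is exo, and its reacting atoms form a ring of six atoms.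

How high does this step climb from the two separated molecules? Is that height one number, or several, once the level applied to the same structures is exchanged? What does a continuum solvent do to it? And where does the path end?

A quoted barrier needs its terms stated. In this discussion, energies are given in electronic energy at ωB97M-V/def2-TZVP//B3LYP-D3(BJ)/def2-SVP in the gas phase and a barrier is counted from the separated molecules, unless something else is named. The saddle point of this step carries a barrier that comes to 22.3 kcal/mol above the separated molecules, in electronic energy at ωB97M-V/def2-TZVP//B3LYP-D3(BJ)/def2-SVP in the gas phase. That number belongs to one level of theory, and the structures can be kept while the level is exchanged. Level after level on the same structures (the saddle point and the minima on both sides, from B3LYP-D3(BJ)/def2-SVP), the barrier in electronic energy above the separated molecules in the gas phase reads 15.2 kcal/mol at B3LYP-D3(BJ)/def2-SVP, 15.1 kcal/mol at B3LYP-D3(BJ)/6-31G(d), 18.3 kcal/mol at M06-2X/6-31G(d), 24.2 kcal/mol at ωB97X-D/def2-TZVP and 22.3 kcal/mol at ωB97M-V/def2-TZVP.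

Each of these levels can also be set against the level on which the geometries were optimised, one pair at a time. For the first pair, in electronic energy in the gas phase, the change from B3LYP-D3(BJ)/def2-SVP to B3LYP-D3(BJ)/6-31G(d)//B3LYP-D3(BJ)/def2-SVP moves the barrier, counted from the separated molecules, by 0.1 kcal/mol: the two values count as about the same. For the second pair, in electronic energy in the gas phase, the change from B3LYP-D3(BJ)/def2-SVP to M06-2X/6-31G(d)//B3LYP-D3(BJ)/def2-SVP raises the barrier, counted from the separated molecules, by 3.1 kcal/mol. For the third pair, in electronic energy in the gas phase, the change from B3LYP-D3(BJ)/def2-SVP to ωB97X-D/def2-TZVP//B3LYP-D3(BJ)/def2-SVP raises the barrier, counted from the separated molecules, by 9.0 kcal/mol.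

The last variation concerns the medium, and three continuum treatments are at hand. Here at B3LYP-D3(BJ)/def2-SVP, in electronic energy, a conductor-like polarizable continuum model of acetonitrile in place of the gas phase raises the barrier, counted from the separated molecules, by 1.8 kcal/mol. With a second model of that solvent, at B3LYP-D3(BJ)/def2-SVP, in electronic energy, the SMD (solvation model based on density) continuum model of acetonitrile in place of the gas phase raises the barrier, counted from the separated molecules, by 1.6 kcal/mol. For a different solvent, at B3LYP-D3(BJ)/def2-SVP, in electronic energy, the SMD (solvation model based on density) continuum model of toluene in place of the gas phase raises the barrier, counted from the separated molecules, by 1.1 kcal/mol.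

What remains is the closed ring of the drawn product. The step has a reaction energy that comes to -21.0 kcal/mol between the minima at the two ends of the path, in electronic energy at B3LYP-D3(BJ)/def2-SVP in the gas phase. The path shows a reaction energy that comes to -23.1 kcal/mol between the minima at the two ends of the path, in electronic energy at ωB97M-V/def2-TZVP//B3LYP-D3(BJ)/def2-SVP in the gas phase.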